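The ring in which the bonds change has six atoms at the saddle point of the step `CO[C@H:6]([CH2:3][CH:7]=[CH2:4])[C:9](F)=[CH2:1]>>CO/[CH:6]=[C:9](/F)[CH2:1][CH2:4][CH:7]=[CH2:3]`: C1, C9, C6, C3, C7 and C4. Its shape there is a boat: the six atoms lie roughly as in the boat form of cyclohexane, and not as in its chair form. In the reactant, C6 carries the methoxy group and a hydrogen, and it stands between C3 and C9. C9 carries the fluorine and is double-bonded to the methylene end C1. C3 is a methylene group joined to C7, and C7 is double-bonded to the methylene end C4. Reading across to the product, C4-C1 forms and C3-C6 breaks. C7-C3 rises to a double bond, and so does C6-C9. C4-C7 drops to a single bond, and so does C9-C1. In the product, the methoxy group and the fluorine stand on the two ends of the double bond C6-C9, and C3 has become the methylene end of the other double bond. As drawn, from left to right, this step is a Cope rearrangement.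

The saddle point and the minima on both sides were optimised at B3LYP-D3(BJ)/def2-SVP in gas phase; each other level named below is a single point on those geometries. How high is the barrier of this step at each level, and what does going from the level of the geometry to each other level do to it? The level is B3LYP-D3(BJ)/def2-SVP in the gas phase, the energies are given in electronic energy and a barrier is counted from the reactant at its lowest located minimum, unless something else is named.

The shifts come first. At B3LYP-D3(BJ)/def2-SVP, in electronic energy, the D3(BJ) dispersion term lowers the barrier, counted from the reactant at its lowest located minimum, by 2.9 kcal/mol. With the basis set changed and the functional kept, set against B3LYP-D3(BJ)/def2-SVP, B3LYP-D3(BJ)/6-31G(d)//B3LYP-D3(BJ)/def2-SVP moves the barrier, counted from the reactant at its lowest located minimum, by 0.3 kcal/mol: the two values count as about the same; both barriers are in electronic energy in the gas phase. A level with another functional and another basis set comes next: set against B3LYP-D3(BJ)/def2-SVP, M06-2X/6-311+G(d,p)//B3LYP-D3(BJ)/def2-SVP raises the barrier, counted from the reactant at its lowest located minimum, by 4.9 kcal/mol; both barriers are in electronic energy in the gas phase.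

Now the barriers themselves, in the same order of levels. Keeping the structures of the saddle point and of the minima on both sides as B3LYP-D3(BJ)/def2-SVP gave them, the barrier in electronic energy above the reactant at its lowest located minimum in the gas phase is 38.8 kcal/mol at B3LYP-D3(BJ)/def2-SVP, 41.7 kcal/mol at B3LYP/def2-SVP, 39.1 kcal/mol at B3LYP-D3(BJ)/6-31G(d) and 43.7 kcal/mol at M06-2X/6-311+G(d,p).

What separates the two ends of the step? Starting from the level of the geometry, the calculation gives a reaction energy of 1.1 kcal/mol in electronic energy between the reactant and the product, each at its lowest located minimum at B3LYP-D3(BJ)/def2-SVP in the gas phase. Next comes a reaction energy of 0.3 kcal/mol in electronic energy between the reactant and the product, each at its lowest located minimum at B3LYP/def2-SVP//B3LYP-D3(BJ)/def2-SVP in the gas phase. Then comes a reaction energy of 1.3 kcal/mol in electronic energy between the reactant and the product, each at its lowest located minimum at B3LYP-D3(BJ)/6-31G(d)//B3LYP-D3(BJ)/def2-SVP in the gas phase. The fourth value is a reaction energy of 2.6 kcal/mol in electronic energy between the reactant and the product, each at its lowest located minimum at M06-2X/6-311+G(d,p)//B3LYP-D3(BJ)/def2-SVP in the gas phase.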